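Anyone planning this coupling starts with the drawing and asks which end goes where. One partner is the azomethine ylide `C/[N+:8]([CH2-:2])=[CH:5]\C`. N8 carries a methyl group and, as drawn, the positive charge. C2 is a plain methylene end with the negative charge, and C5 carries one methyl group and one hydrogen. The other partner is the internal alkyne `COC(=O)C[C:9]#[C:4]C`. C4 carries a methyl group, and C9 carries a methylene that bears the ester group. The ester therefore sits one carbon away from the triple bond.

Each partner has two different ends, so there are two ways to pair them. Path 1 is drawn as `C/[N+:8]([CH2-:2])=[CH:5]\C.COC(=O)C[C:9]#[C:4]C>>COC(=O)C[C:9]1=[C:4](C)[C@@H:5](C)[N:8](C)[CH2:2]1`. Here C5-C4 forms and C2-C9 forms. Path 2 is drawn as `C/[N+:8]([CH2-:2])=[CH:5]\C.COC(=O)C[C:9]#[C:4]C>>COC(=O)C[C:9]1=[C:4](C)[CH2:2][N:8](C)[C@H:5]1C`. Here C5-C9 forms and C2-C4 forms. On both paths C5-N8 drops to a single bond, and the triple bond between C4 and C9 becomes a double bond. Either product is a ring of five atoms with N8 in it. The two products are isomers. In the product of path 1 the carbon with the ester arm sits next to the ring methylene, and in the product of path 2 it sits next to the ring carbon with the methyl group.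

From the structures alone, one would expect the two pairings to differ a little. The forecaster reasoned that C2 would be the more exposed and more nucleophilic end of the ylide. It reasoned that the ester would act on C9 only through a mild inductive pull, and that this pull would leave C9 slightly more electrophilic than C4. The forecaster expected that path 1 would suit both ends, with C2 meeting C9 and the methyl on C5 kept away from the ester arm. It argued that path 2 would suffer a little from setting C5 against that arm, and that pairing C2 with C4 would be a poorer orbital match. The forecaster expected that path 1 would have the lower barrier.

Unless something else is named, an energy here is an electronic energy at ωB97M-V/def2-TZVP on geometries from B3LYP-D3(BJ)/def2-SVP in the gas phase and a barrier is counted from the separated molecules. On the two barriers, the blind forecast that path 1 would have the lower barrier does not hold: the barrier in electronic energy above the separated molecules at ωB97M-V/def2-TZVP//B3LYP-D3(BJ)/def2-SVP in the gas phase on path 1, -1.7 kcal/mol, and that on path 2, -2.3 kcal/mol, are about the same.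

The next question is how far the new bonds have come on each path. For that, the bond orders are of Wiberg's kind, in the IAO basis, at B3LYP-D3(BJ)/def2-SVP. At the transition state of either path the reacting atoms form a ring of five atoms. For the first pairing, the optimised structure has C5-C4 at 2.55 Å and C2-C9 at 2.50 Å at the transition state of path 1. C2-C9 and C5-C4 are about equally far along at the transition state of path 1. The rival pairing comes with C5-C9 at 2.58 Å and C2-C4 at 2.49 Å at the transition state of path 2. C2-C4 and C5-C9 are about equally far along at the transition state of path 2.

Where do these structures stand on the road from partners to ring? The transition state is early in both paths. Set beside each other, the two paths are about the same in the mean share of their change in bond order that the two forming bonds have made and the synchronicity, all at the transition state.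

Now the two barriers as a pair: the barrier in electronic energy above the separated molecules at ωB97M-V/def2-TZVP//B3LYP-D3(BJ)/def2-SVP in the gas phase of path 2 and that of path 1 lie 0.6 kcal/mol apart, which counts as about the same. Path 2 and path 1 lie too close to name a winner.

What of the whole change from partners to ring? The reaction energy in electronic energy between the separate, relaxed molecules of the two sides at ωB97M-V/def2-TZVP//B3LYP-D3(BJ)/def2-SVP in the gas phase on path 1, -92.0 kcal/mol, and that on path 2, -91.7 kcal/mol, are about the same.

A second pair of barrier values comes from the method that supplied the geometries. The barrier in electronic energy above the separated molecules at B3LYP-D3(BJ)/def2-SVP in the gas phase on path 1, -4.6 kcal/mol, and that on path 2, -5.5 kcal/mol, are about the same.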